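The drawing `[CH:6]#[N+:2][CH2-:7].C[Si](C)(C)O[CH:5]=[CH2:1]>>C[Si](C)(C)O[C@@H:5]1[CH:6]=[N:2][CH2:7][CH2:1]1` puts a trimethylsiloxy group on C5, and C1 beside it is a bare methylene end. In the other molecule N2 stands between C6 and C7. C6 carries one hydrogen and a triple bond to N2, C7 is a methylene end with the formal negative charge, and N2 carries the formal positive charge. The step drawn here, read from left to right, is a 1,3-dipolar cycloaddition of a nitrile ylide to an alkene. Partner A is `[CH:6]#[N+:2][CH2-:7]`, which bears N2, C6 and C7, and partner B is `[CH2:1]=[CH:5]O[Si](C)(C)C`, which bears C1 and C5.

Which bonds have to change? Two bonds form. C6-C5 forms between the carbon with the siloxy group and the hydrogen-bearing end of the other molecule, and C7-C1 forms between the two methylene ends. C5-C1 drops to a single bond, and N2-C6 drops from a triple to a double bond. The product, `C[Si](C)(C)O[C@@H]1C=NCC1`, is a five-membered ring.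

What would one expect from the structures alone? The forecaster reasoned that the siloxy group would leave C1 electron-rich and, probably mistakenly, that C7 would be the nucleophilic end of the dipole, which in a simple nitrile ylide is usually the nitrile carbon, here C6. On that premise it expected neither new pairing to gain from charge complementarity. The barrier should then rest on the intrinsic reactivity of the ylide and on the low distortion cost of the small dipole. The forecaster reasoned that the siloxy group would impede the approach of C6 to C5, so that bond should stay long. From the same probably mistaken view of the dipole, the forecaster argued that C1 and C7 would have the largest frontier-orbital coefficients, so C7-C1 should be the shorter bond and the one further along.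

How far apart are the bonding atoms at the saddle point? The optimised structure has a single imaginary frequency of 452i cm-1 and C6-C5 at 2.42 Å and C7-C1 at 2.38 Å at the transition state. The forecast of 2.40 Å for C6-C5 turned out 0.02 Å too short, which counts as a hit. For the other new bond, the forecast of 2.15 Å for C7-C1 turned out 0.23 Å too short. For scale, the calculation has a C6-C5 distance of 1.52 Å at the product end of the path and a C7-C1 distance of 1.54 Å.

How far has each bond come? The measure needs defining: by bond order is meant the Wiberg bond order in the IAO basis, by charge the IAO charge, at B3LYP-D3(BJ)/def2-SVP. The saddle point has a bond order of 0.25 for C6-C5 at the transition state and a bond order of 0.29 for C7-C1. Of the bonds already present, it has a bond order of 1.59 for C5-C1 and a bond order of 1.44 for N2-C7. C6-C5 stands at 26% of its change in bond order, and C7-C1 stands at 29% of its change in bond order. The blind forecast that C7-C1 would be further along than C6-C5 at the transition state does not hold: at the transition state, C7-C1 and C6-C5 are about equally far along. The two forming bonds have made 27% of their change in bond order on average at the transition state, and the transition state is early. Along the path the bonds change in one stage.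

Which partner gives electrons? Partner A has given up 0.04 e of charge at the transition state, and partner B has taken up 0.04 e of charge at the transition state.

What does it cost to bend each partner into shape? The setting, unless another is named: electronic energy, ωB97M-V/def2-TZVP//B3LYP-D3(BJ)/def2-SVP, the gas phase, with a barrier measured from the complex of the two partners. The electronic distortion energy of partner A at B3LYP-D3(BJ)/def2-SVP in the gas phase, 14.1 kcal/mol, is larger than that of partner B, 5.1 kcal/mol. Set against that cost stands an electronic interaction energy of -11.9 kcal/mol between the two distorted partners at the transition state at B3LYP-D3(BJ)/def2-SVP in the gas phase.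

How high is the climb? The calculation arrives at a barrier that comes to 13.6 kcal/mol above the complex of the two partners, in electronic energy at ωB97M-V/def2-TZVP//B3LYP-D3(BJ)/def2-SVP in the gas phase. The blind forecast of 15.0 kcal/mol for the barrier in electronic energy above the complex of the two partners at ωB97M-V/def2-TZVP//B3LYP-D3(BJ)/def2-SVP in the gas phase turned out 1.4 kcal/mol too high, which counts as a hit.

Where does the step end? The path closes with a reaction energy of -68.4 kcal/mol between the minima at the two ends of the path, in electronic energy at ωB97M-V/def2-TZVP//B3LYP-D3(BJ)/def2-SVP in the gas phase.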